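`COC(=O)[N-:7]/[N+:8](C)=[N:6]/C.Br[C:2]#[CH:1]`

The bonds to make are N6-C1 and N7-C2, and both can be read from the reaction as drawn: `COC(=O)[N-:7]/[N+:8](C)=[N:6]/C.Br[C:2]#[CH:1]>>COC(=O)[N:7]1[N:8](C)[N:6](C)[CH:1]=[C:2]1Br`.

The step drawn here, read from left to right, is a 1,3-dipolar cycloaddition of an azimine to an alkyne.

On the left stands the azimine `C/[N:6]=[N+:8](\C)[N-:7]C(=O)OC`, an open chain of three nitrogens in the order N7, N8, N6. N7 is the end of the chain with the negative formal charge, and it carries a methoxycarbonyl group, the ester group of this molecule. N8, in the middle, has the positive formal charge and a methyl group, and it is double-bonded to N6, the other end of the chain, which has a methyl group of its own. The partner is the alkyne `[CH:1]#[C:2]Br`, with a triple bond between C1 and C2. C1, the carbon that takes N6, bears hydrogen; C2, the carbon that takes N7, bears bromine. On the right stands `COC(=O)[N:7]1[C:2](Br)=[CH:1][N:6](C)[N:8]1C`, a five-membered ring of N7, N8, N6, C1 and C2, with no formal charges left on N7 or N8. Atom for atom, the product is the two reactants joined, with nothing lost. N6-N8 drops to a single bond, and C1-C2 is a double bond in the ring.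

A reaction energy is the difference between the separate, relaxed molecules of the two sides; all energies are electronic energies in the gas phase; the geometries come from B3LYP-D3(BJ)/def2-SVP and stay the same at both levels.

The reaction energy of this step is -65.1 kcal/mol at B3LYP-D3(BJ)/def2-SVP, -56.5 kcal/mol at B3LYP-D3(BJ)/def2-TZVP: the reaction energy shifts by +8.6 kcal/mol.

Among the 413 steps counted for this class, the shift has its median at +9.5 kcal/mol; +7.8 kcal/mol to +11.4 kcal/mol holds eight of ten; this step is among those counted and lies inside that span.

On a further step of the class, the estimate of the reaction energy at B3LYP-D3(BJ)/def2-TZVP is the value at B3LYP-D3(BJ)/def2-SVP plus 9.5 kcal/mol, with a margin of 1.9 kcal/mol, that span's farthest reach from its median; the margin is on the shift between the two levels alone, not on how accurate either level is.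

Applied to this step, the rule turns -65.1 kcal/mol into -55.6 kcal/mol (plus 9.5 kcal/mol), where B3LYP-D3(BJ)/def2-TZVP gives -56.5 kcal/mol; the difference, 0.9 kcal/mol, is inside the margin.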